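In the six-membered ring of `O=[S@:8]1[CH2:4][CH:2]=[CH:3][C@@H:1](C2CC2)[O:5]1`, C1 carries a cyclopropyl group and is bound to the ring oxygen O5, while C4 is a methylene end bound to the sulfur S8. The sulfur also bears a second oxygen outside the ring, and the ring double bond lies between C2 and C3. The reaction as drawn is `O=[S@:8]1[CH2:4][CH:2]=[CH:3][C@@H:1](C2CC2)[O:5]1>>O=[S:8]=[O:5].C1CC1/[CH:1]=[CH:3]/[CH:2]=[CH2:4]`. As drawn, from left to right, this step is a retro-hetero-Diels-Alder loss of sulfur dioxide from a sultine to a diene. The bonds C4-S8 and C1-O5 break. C2-C3 drops to a single bond, while C4-C2, C3-C1 and O5-S8 each rise to a double bond. At the transition state the reacting atoms form a ring of six atoms, in an endo arrangement.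

How high is the climb, and where does the step end? The forecaster reasoned that the pyramidal sulfur and the weak carbon-sulfur and carbon-oxygen bonds should put the barrier below that of cheletropic loss from the corresponding sulfone. It expected the cyclopropyl group at C1 to ease the barrier somewhat by conjugating with the new double bond. The forecaster argued that the strong sulfur-oxygen bonds of sulfur dioxide and the conjugated diene should roughly pay for the two single bonds lost. It expected electronic energy alone to leave the step close to thermoneutral and slightly downhill.

Barriers are counted from the reactant at its lowest located minimum; unless something else is named they are given in electronic energy, in the gas phase, at ωB97M-V/def2-TZVP//B3LYP-D3(BJ)/def2-SVP. For the saddle point the calculation finds a barrier of 21.1 kcal/mol in electronic energy above the reactant at its lowest located minimum at ωB97M-V/def2-TZVP//B3LYP-D3(BJ)/def2-SVP in the gas phase. The blind forecast of 26.0 kcal/mol for the barrier in electronic energy above the reactant at its lowest located minimum at ωB97M-V/def2-TZVP//B3LYP-D3(BJ)/def2-SVP in the gas phase lies 4.9 kcal/mol over the calculated value. A second starting point is the minimum at the reactant end of the path, with a barrier of 21.1 kcal/mol in electronic energy above the minimum at the reactant end of the path at ωB97M-V/def2-TZVP//B3LYP-D3(BJ)/def2-SVP in the gas phase.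

The level of theory is the next thing to vary. Keeping the structures of the saddle point and of the minima on both sides as B3LYP-D3(BJ)/def2-SVP gave them, the barrier in electronic energy above the reactant at its lowest located minimum in the gas phase is 17.6 kcal/mol at B3LYP-D3(BJ)/def2-SVP, 15.7 kcal/mol at B3LYP/6-31G(d), 23.4 kcal/mol at M06-2X/6-311+G(d,p), 25.4 kcal/mol at M06-2X/6-31G(d) and 21.1 kcal/mol at ωB97M-V/def2-TZVP. Measured against the level of the geometry, going from B3LYP-D3(BJ)/def2-SVP to B3LYP/6-31G(d)//B3LYP-D3(BJ)/def2-SVP, in electronic energy in the gas phase, lowers the barrier, counted from the reactant at its lowest located minimum, by 1.9 kcal/mol. On the same footing, going from B3LYP-D3(BJ)/def2-SVP to M06-2X/6-311+G(d,p)//B3LYP-D3(BJ)/def2-SVP, in electronic energy in the gas phase, raises the barrier, counted from the reactant at its lowest located minimum, by 5.8 kcal/mol. Likewise, going from B3LYP-D3(BJ)/def2-SVP to M06-2X/6-31G(d)//B3LYP-D3(BJ)/def2-SVP, in electronic energy in the gas phase, raises the barrier, counted from the reactant at its lowest located minimum, by 7.8 kcal/mol.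

The path ends on a reaction energy in electronic energy between the minima at the two ends of the path at ωB97M-V/def2-TZVP//B3LYP-D3(BJ)/def2-SVP in the gas phase that comes to 6.0 kcal/mol. The same path shows a reaction energy in electronic energy between the minima at the two ends of the path at B3LYP-D3(BJ)/def2-SVP in the gas phase that comes to 6.4 kcal/mol. The two products, taken apart, show a reaction energy in electronic energy between the separate, relaxed molecules of the two sides at ωB97M-V/def2-TZVP//B3LYP-D3(BJ)/def2-SVP in the gas phase that comes to 8.6 kcal/mol. The blind forecast of -3.0 kcal/mol for the reaction energy in electronic energy between the separate, relaxed molecules of the two sides at ωB97M-V/def2-TZVP//B3LYP-D3(BJ)/def2-SVP in the gas phase lies 11.6 kcal/mol under the calculated value.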